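I start with what is drawn: `C[Si](C)(C)[N:1]=[N+:8]=[N-:7].c1cc([C:4]#[CH:6])ccn1>>C[Si](C)(C)[n:1]1[n:8][n:7][c:4](-c2ccncc2)[cH:6]1`. N1 carries the trimethylsilyl group. N8 sits in the middle of the azide chain and bears the formal positive charge. N7 is the terminal nitrogen and bears the formal negative charge. On the other molecule, C4 carries the pyridine ring and C6 carries a hydrogen. A triple bond joins these two carbons.

Two bonds form: N1-C6 and N7-C4. So the silylated nitrogen meets the hydrogen-bearing end of the alkyne, and the terminal nitrogen meets the end with the pyridine ring. The atoms N1, N8, N7, C4 and C6 close a ring of five atoms, and the product as drawn has no formal charges.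

As drawn, from left to right, this step is a 1,3-dipolar cycloaddition of an azide to an alkyne.

Now I ask what I mean by the barrier of this step. How high is it? Does the number stay the same from one kind of energy to the next? Where do other levels place it on the same geometries?

I fix my terms: energies are given in electronic energy at ωB97M-V/def2-TZVP//B3LYP-D3(BJ)/def2-SVP in the gas phase, unless something else is named, and a barrier is counted from the separated molecules. My starting point is a barrier in electronic energy above the separated molecules at ωB97M-V/def2-TZVP//B3LYP-D3(BJ)/def2-SVP in the gas phase that comes to 21.7 kcal/mol.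

I move on one kind of energy at a time. Even in its lowest vibrational state a molecule keeps some vibrational energy, and that residual energy is the zero-point energy. With that term in place, the calculation gives a barrier in electronic energy with zero-point energy above the separated molecules at ωB97M-V/def2-TZVP//B3LYP-D3(BJ)/def2-SVP in the gas phase that comes to 22.2 kcal/mol. Enthalpy is my next stop, and there I find a barrier in enthalpy above the separated molecules at ωB97M-V/def2-TZVP//B3LYP-D3(BJ)/def2-SVP in the gas phase that comes to 22.0 kcal/mol. Free energy comes next, with a barrier in free energy (harmonic, 1 atm) above the separated molecules at ωB97M-V/def2-TZVP//B3LYP-D3(BJ)/def2-SVP in the gas phase that comes to 33.7 kcal/mol. I turn to the treatment of the low modes and get a barrier in free energy (low modes after Grimme, 1 atm) above the separated molecules at ωB97M-V/def2-TZVP//B3LYP-D3(BJ)/def2-SVP in the gas phase that comes to 35.3 kcal/mol. The standard state is my final change of this kind. Two barriers belong to it: a barrier in free energy (harmonic, 1 M) above the separated molecules at ωB97M-V/def2-TZVP//B3LYP-D3(BJ)/def2-SVP in the gas phase that comes to 31.8 kcal/mol and a barrier in free energy (low modes after Grimme, 1 M) above the separated molecules at ωB97M-V/def2-TZVP//B3LYP-D3(BJ)/def2-SVP in the gas phase that comes to 33.4 kcal/mol.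

Now I leave the structures alone and change only the method. The barrier in electronic energy above the separated molecules in the gas phase, always with the saddle point and the minima on both sides as optimised at B3LYP-D3(BJ)/def2-SVP, comes to 16.5 kcal/mol at B3LYP-D3(BJ)/def2-SVP, 21.7 kcal/mol at B3LYP/6-31G(d), 21.7 kcal/mol at ωB97X-D/6-311+G(d,p), 20.4 kcal/mol at ωB97X-D/def2-SVP and 21.7 kcal/mol at ωB97M-V/def2-TZVP.

I take the shifts one by one. For the opening comparison, set against B3LYP-D3(BJ)/def2-SVP, B3LYP/6-31G(d)//B3LYP-D3(BJ)/def2-SVP raises the barrier, counted from the separated molecules, by 5.2 kcal/mol, both in electronic energy in the gas phase. Next in line, set against B3LYP-D3(BJ)/def2-SVP, ωB97X-D/def2-SVP//B3LYP-D3(BJ)/def2-SVP raises the barrier, counted from the separated molecules, by 3.9 kcal/mol, both in electronic energy in the gas phase. And for the remaining one, set against B3LYP-D3(BJ)/def2-SVP, ωB97X-D/6-311+G(d,p)//B3LYP-D3(BJ)/def2-SVP raises the barrier, counted from the separated molecules, by 5.2 kcal/mol, both in electronic energy in the gas phase.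

I end where the step leads, at the five-membered ring. The path shows a reaction energy in electronic energy between the minima at the two ends of the path at B3LYP-D3(BJ)/def2-SVP in the gas phase that comes to -61.9 kcal/mol. The step also has a reaction energy in electronic energy between the minima at the two ends of the path at ωB97M-V/def2-TZVP//B3LYP-D3(BJ)/def2-SVP in the gas phase that comes to -64.2 kcal/mol.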